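B: How high is the barrier of this step: `c1(C)cnc(nc1-c1cccs1)-n1ncc(c1CCC)C(=O)NC[c:5]1ncn([cH:3]1)C.[CH3:2]>>O=C(c1c(CCC)n(nc1)-c1nc(-c2cccs2)c(cn1)C)NC[C:5]1N=CN([C@@H:3]1[CH3:2])C`?
A: The change drawn is an attack of a small carbon radical on a ring carbon of a five-membered aromatic ring.
B: Which bonds have to change?
A: One bond forms, C3-C2, and none breaks. C5-C3 becomes a single bond.
B: Which groups sit on the reacting atoms?
A: C3 carries a hydrogen and is bonded to the ring nitrogen that bears a methyl group. C5 carries the methylene group that links the ring to the amide nitrogen.
B: And the product side?
A: C3 holds the hydrogen and the new methyl group, with four neighbours. C5 has three neighbours and bears the unpaired electron.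
B: How long are the forming bond and the ring bond at the saddle point?
A: The transition state has C3-C2 at 2.20 Å at the saddle and a C5-C3 distance of 1.40 Å in the transition structure.
B: And the ring bond on the two sides of the step?
A: Beside that stand a C5-C3 distance of 1.37 Å at the reactant end and a C5-C3 distance of 1.51 Å at the end of the path.
B: The new bond in the product?
A: It shows a C3-C2 separation of 1.52 Å at the path's end.
B: Now the energy: how high is the barrier?
A: For the energies, the measure is gas-phase electronic energy, from the separate molecules. The origin of both geometries and energies is a neural network potential named OrbMol v2. In the calculation this step has a barrier of 6.0 kcal/mol. The barrier is that of one initial conformer.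
B: Where does the step finish?
A: The calculation returns a reaction energy of -22.7 kcal/mol, between the isolated, relaxed molecules of the two sides. The potential approximates ωB97M-V in def2-TZVPD. To match DFT on like steps, the energy of the separated reactants was raised by four tenths of a kcal/mol.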